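`C[C:8]#[N+:3][S-:7].[CH:9]#[CH:2]`

C8 carries a methyl group and is bonded to N3, which bears the formal positive charge and is bonded to S7, the terminal atom with the formal negative charge. The other partner, `[CH:9]#[CH:2]`, has only a hydrogen on each of C9 and C2. The step as drawn runs `C[C:8]#[N+:3][S-:7].[CH:9]#[CH:2]>>C[c:8]1[n:3][s:7][cH:2][cH:9]1`. The step drawn here, read from left to right, is a 1,3-dipolar cycloaddition of a nitrile sulfide to an alkyne. C8-C9 and S7-C2 are the two new bonds, and the methyl group stays on C8. The product carries a five-membered ring.

From these structures the forecaster reasoned that the methyl group would neither speed nor hinder the approach. The forecaster judged the weakly bound sulfur terminus to make the dipole intrinsically reactive; it expected that softness to govern the barrier above the separated molecules. The forecaster reasoned that a fragile dipole with a weak nitrogen-sulfur linkage would give way to two new bonds and an aromatic ring. It expected a strong release of energy, tempered by a carbon-sulfur bond weaker than a carbon-oxygen bond would be.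

The barrier of this step can be quoted as several numbers, all belonging to one saddle point. Energies are given in electronic energy at ωB97M-V/def2-TZVP//B3LYP-D3(BJ)/def2-SVP in the gas phase, unless something else is named, and a barrier is counted from the separated molecules. The calculation finds a barrier of 10.4 kcal/mol in electronic energy above the separated molecules at ωB97M-V/def2-TZVP//B3LYP-D3(BJ)/def2-SVP in the gas phase. The blind forecast of 9.0 kcal/mol for the barrier in electronic energy above the separated molecules at ωB97M-V/def2-TZVP//B3LYP-D3(BJ)/def2-SVP in the gas phase lies 1.4 kcal/mol under the calculated value and counts as a hit.

The same saddle point also carries a barrier of 15.3 kcal/mol in electronic energy above the complex of the two partners at ωB97M-V/def2-TZVP//B3LYP-D3(BJ)/def2-SVP in the gas phase. The distance between the two starting points can also be read at the level of the geometries. Counted from the complex of the two partners the barrier in electronic energy at B3LYP-D3(BJ)/def2-SVP in the gas phase is 6.0 kcal/mol higher than counted from the separated molecules. Keep basis-set superposition in mind: with a double-zeta basis, partners that sit close use each other's basis functions, so the complex and the saddle point both come out a few kcal/mol too low relative to the separated molecules. The next comparison keeps the geometries and changes the level.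

The barrier in electronic energy above the separated molecules in the gas phase, always with the saddle point and the minima on both sides as optimised at B3LYP-D3(BJ)/def2-SVP, comes to 6.3 kcal/mol at B3LYP-D3(BJ)/def2-SVP, 10.1 kcal/mol at M06-2X/6-31G(d), 11.6 kcal/mol at ωB97X-D/def2-TZVP and 10.4 kcal/mol at ωB97M-V/def2-TZVP. Going from B3LYP-D3(BJ)/def2-SVP to M06-2X/6-31G(d)//B3LYP-D3(BJ)/def2-SVP, in electronic energy in the gas phase, raises the barrier, counted from the separated molecules, by 3.9 kcal/mol. Likewise, going from B3LYP-D3(BJ)/def2-SVP to ωB97X-D/def2-TZVP//B3LYP-D3(BJ)/def2-SVP, in electronic energy in the gas phase, raises the barrier, counted from the separated molecules, by 5.4 kcal/mol.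

The path ends at the product. The step closes with a reaction energy in electronic energy between the minima at the two ends of the path at B3LYP-D3(BJ)/def2-SVP in the gas phase that comes to -76.5 kcal/mol. The same two ends show a reaction energy in electronic energy between the minima at the two ends of the path at ωB97M-V/def2-TZVP//B3LYP-D3(BJ)/def2-SVP in the gas phase that comes to -82.2 kcal/mol. The two sides as separate molecules show a reaction energy in electronic energy between the separate, relaxed molecules of the two sides at ωB97M-V/def2-TZVP//B3LYP-D3(BJ)/def2-SVP in the gas phase that comes to -87.1 kcal/mol. On the reaction energy, the blind forecast of -68.0 kcal/mol for the reaction energy in electronic energy between the separate, relaxed molecules of the two sides at ωB97M-V/def2-TZVP//B3LYP-D3(BJ)/def2-SVP in the gas phase lies 19.1 kcal/mol over the calculated value.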